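Take a look with me at the step on the board: `Fc1cs[c:3]([N:5]=[N+:4]=[N-:2])[n:1]1>>Fc1cs[c:3]2[n:5][n:4][n:2][n:1]12`. The forecaster thought that the open azide on the ring would close onto the ring nitrogen. The step drawn here, read from left to right, is an azide-tetrazole ring closure.

What can you read off the drawing before anyone computes anything? The starting ring has five members. It holds one sulfur, one nitrogen and three carbons. C3 carries the chain of N5, N4 and N2, and its neighbours in the ring are sulfur and N1. The fluorine stands on the other carbon bonded to N1. In the drawing N4 bears a formal plus and N2 a formal minus, and the product is drawn with neither charge. N1-N2 is the one bond that forms, and as drawn no bond breaks. The product carries two fused rings that share C3 and N1.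

Now put yourself in the forecaster's chair. What should the height of the barrier depend on? The forecaster reasoned that the lone pair on N1 would attack N2 as the chain bends. It reasoned that the azide must rotate until N2 comes near N1. Bending the chain away from linearity should cost energy because the central nitrogen N4 would resist it. The forecaster argued that the fluorine beside N1 would withdraw electrons, leave that lone pair less available and raise the barrier somewhat. The sulfur might give a little back as a weak donor, but the forecaster judged that closure would still be a little harder with the fluorine present.

And the transition state, what should that look like? The forecaster reasoned that the new bond would still be long there, since the main work should be bending the azide and bringing the atoms into range. It expected a distance well short of the product bond and also well inside the reactant contact. The forecaster concluded that the transition state would sit roughly midway between the two ends and be central.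

Now you can open the calculation. Energies are given in electronic energy at ωB97M-V/def2-TZVP//B3LYP-D3(BJ)/def2-SVP in the gas phase, unless something else is named, and a barrier is counted from the reactant at its lowest located minimum. How high is the climb? Set the methods side by side, and the barrier in electronic energy above the reactant at its lowest located minimum in the gas phase, always with the saddle point and the minima on both sides as optimised at B3LYP-D3(BJ)/def2-SVP, comes to 27.5 kcal/mol at B3LYP-D3(BJ)/def2-SVP, 28.2 kcal/mol at M06-2X/6-311+G(d,p), 27.5 kcal/mol at PBE0-D3(BJ)/def2-SVP, 28.1 kcal/mol at ωB97X-D/def2-SVP and 24.9 kcal/mol at ωB97M-V/def2-TZVP. The blind forecast of 23.0 kcal/mol for the barrier in electronic energy above the reactant at its lowest located minimum at ωB97M-V/def2-TZVP//B3LYP-D3(BJ)/def2-SVP in the gas phase lies 1.9 kcal/mol under the calculated value and counts as a hit.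

What happens when you surround the molecule with a continuum? Going from the gas phase to the SMD (solvation model based on density) continuum model of acetonitrile at B3LYP-D3(BJ)/def2-SVP, in electronic energy, lowers the barrier, counted from the reactant at its lowest located minimum, by 1.2 kcal/mol, and going from the gas phase to a conductor-like polarizable continuum model of acetonitrile at B3LYP-D3(BJ)/def2-SVP, in electronic energy, moves the barrier, counted from the reactant at its lowest located minimum, by 0.7 kcal/mol, which counts as about the same. Take the second solvent as well. Going from the gas phase to the SMD (solvation model based on density) continuum model of toluene at B3LYP-D3(BJ)/def2-SVP, in electronic energy, moves the barrier, counted from the reactant at its lowest located minimum, by 0.9 kcal/mol, which counts as about the same, and going from the gas phase to a conductor-like polarizable continuum model of toluene at B3LYP-D3(BJ)/def2-SVP, in electronic energy, moves the barrier, counted from the reactant at its lowest located minimum, by 0.3 kcal/mol, which counts as about the same.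

What about the two ends of the step? The calculation assigns the closure a 7.2 kcal/mol reaction energy in electronic energy between the separate, relaxed molecules of the two sides at ωB97M-V/def2-TZVP//B3LYP-D3(BJ)/def2-SVP in the gas phase.

How long is the new bond? The closed ring shows an N1-N2 distance of 1.35 Å at the product end of the path, and the optimised saddle structure shows an N1-N2 distance of 1.86 Å at the transition state. The forecast of 2.00 Å for N1-N2 is 0.14 Å longer than the calculated value and counts as a hit.

Next come bond orders and charges, and the bond orders are of Wiberg's kind, in the IAO basis and the charges are IAO charges, at B3LYP-D3(BJ)/def2-SVP. Begin with the bond that is being made. The saddle structure has N1-N2 with a bond order of 0.54 at the transition state, and N1-N2 has covered 45% of the way to its product bond order. Now look along the chain and into the ring, at the other bonds around the closing atoms. There you find C3-N5 with a bond order of 1.28, N4-N2 with a bond order of 2.04 and C3-N1 with a bond order of 1.40.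

And the two atoms that meet, how do their charges read? The ring nitrogen goes from a charge of -0.34 e on N1 at the reactant end of the path to a charge of -0.21 e on N1 at the transition state. The end of the chain goes from a charge of -0.10 e on N2 at the reactant end of the path to a charge of -0.04 e on N2 at the transition state.

So how does the path run as a whole? Along the path the bonds change in one stage. The blind forecast that the transition state would be central holds: the transition state is central.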